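Bonds to make and break, as drawn in `O=C(c1ccc[c:6]([N+:4]#[C-:7])c1)C(F)(F)F>>O=C(c1ccc[c:6]([C:7]#[N:4])c1)C(F)(F)F`: C6-C7 is the one to make, C6-N4 the one to break. The step drawn here, read from left to right, is a rearrangement of an isocyanide to a nitrile. The starting material is a benzene ring with two substituents, set on ring carbons with one ring carbon between them. One is an isocyano group, attached through its nitrogen: C6 of the ring is bonded to N4, N4 carries a formal plus charge and is triply bonded to C7, and C7 is the terminal atom with a formal minus charge. The other is a ketone carbonyl whose carbon is bonded to the ring on one side and to a trifluoromethyl group on the other. The product has formal charges on neither N4 nor C7. It is a benzene ring with a cyano group in place of the isocyano group, attached through its carbon. Here C6 is bonded to C7, C7 is triply bonded to N4, and N4 is the terminal atom. Each reaction energy is taken between the reactant and the product, each at its lowest located minimum; the two levels differ in how the energy is computed, not in the structures: the geometries are those of B3LYP-D3(BJ)/def2-SVP; electronic energies in the gas phase are used throughout. This step's reaction energy is -19.0 kcal/mol at B3LYP-D3(BJ)/def2-SVP and -19.4 kcal/mol at ωB97M-V/def2-TZVP; the shift is -0.4 kcal/mol. Among the 192 steps counted for this class, the shift has its median at -0.5 kcal/mol; -0.6 kcal/mol to -0.3 kcal/mol holds eight of ten; among those counted, this step lies inside that span. Given a further step of the class, take 0.5 kcal/mol off the value at B3LYP-D3(BJ)/def2-SVP, and the result estimates that step's reaction energy at ωB97M-V/def2-TZVP, allowing 0.2 kcal/mol, that span's farthest reach from its median; the margin tells how well the one level can stand in for the other in this class, not how accurate either is. Applied to this step, the rule turns -19.0 kcal/mol into -19.5 kcal/mol (less 0.5 kcal/mol); the value computed at ωB97M-V/def2-TZVP is -19.4 kcal/mol; the difference, 0.1 kcal/mol, is inside the margin.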